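`C/[CH:3]=[N+:7](/C)[O-:4].CO[C:6]#[CH:2]`

I need two new bonds: C3-C2 and O4-C6. I write the reaction down so that I can track them: `C/[CH:3]=[N+:7](/C)[O-:4].CO[C:6]#[CH:2]>>CO[C:6]1=[CH:2][C@H:3](C)[N:7](C)[O:4]1`. The step drawn here, read from left to right, is a 1,3-dipolar cycloaddition of a nitrone to an alkyne.

I settle the atom map now and keep it fixed from here on. The nitrone gives me C3, N7 and O4. C3 carries a methyl group and a hydrogen. N7 carries a methyl group and a formal positive charge. O4 carries a formal negative charge. The alkyne gives me C2 and C6. C2 is the terminal carbon with its hydrogen. C6 carries the methoxy group.

So C3 has to meet C2, and O4 has to meet C6. Next I check the right side of the drawing. C3-N7 drops to a single bond. C2-C6 is drawn triple on the left and double on the right. N7 and O4 stay bonded to each other, and their formal charges are gone. The methyl groups stay on C3 and N7, and the methoxy group stays on C6. The ring in the drawn product runs from C3 to N7, O4, C6 and C2, then back to C3. I count five atoms in it.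

That is all I can read off the drawing. Before I take any number, I fix my terms. For the energies, what follows is electronic energy at B3LYP-D3(BJ)/def2-SVP in the gas phase, with each barrier counted from the complex of the two partners, wherever nothing else is named. For the bonds, the bond orders are of Wiberg's kind, in the IAO basis and the charges are IAO charges.

Where does the transition state lie? The transition state comes at 34% of the stretch of the path in which the bonds change. There I check C3-C2 and O4-C6: at 34% of the stretch of the path in which the bonds change, the electronic energy at B3LYP-D3(BJ)/def2-SVP in the gas phase is 16.3 kcal/mol above the complex of the two partners, with C3-C2 at 2.20 Å (bond order 0.32), O4-C6 at 2.26 Å (0.25).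

How high is the barrier? The calculation gives a barrier of 16.3 kcal/mol in electronic energy above the complex of the two partners at B3LYP-D3(BJ)/def2-SVP in the gas phase. Right beside it I put a barrier of 19.2 kcal/mol in electronic energy above the complex of the two partners at ωB97M-V/def2-TZVP//B3LYP-D3(BJ)/def2-SVP in the gas phase.

Is this transition state early or late? Early or late is judged here by the bond orders: on average the two forming bonds have come 28% of their way at the transition state (early under 40%, late over 60%), which makes it early; the place on the way, in per cent of the stretch, is a second measure. I note one plain fact about the profile as well. The path has a single stage.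

Now I move to the far side of the barrier. I keep my eye on the same two new bonds, and I look once more at C3-C2 and O4-C6: at 99% of the stretch of the path in which the bonds change, the electronic energy at B3LYP-D3(BJ)/def2-SVP in the gas phase is 39.3 kcal/mol below the complex of the two partners, with C3-C2 at 1.54 Å (bond order 0.97), O4-C6 at 1.48 Å (0.94). The point at 99% of that stretch is not the path's end: its energy stands 8.7 kcal/mol above the minimum at the product end of the path. For the step as drawn, the calculation has a reaction energy of -48.0 kcal/mol in electronic energy between the minima at the two ends of the path at B3LYP-D3(BJ)/def2-SVP in the gas phase.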